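The forecaster reasoned, on seeing a five-membered ring that must split into two fragments, that the step would be a ring fragmentation in which two ring bonds give way in one event. The drawn structures set the frame. The reactant `C[C:5]1=[N:3][O:4][NH:2][CH:1]1N` is a five-membered ring made of C1, N2, O4, N3 and C5. C5 carries a methyl group, and C1 carries an exocyclic amino group. On the product side stand `[NH2+]=[CH:1][NH:2][O-:4]` and `C[C:5]#[N:3]`. C1-C5 breaks and O4-N3 breaks, C5-N3 becomes a triple bond, and the open fragment is drawn with a double bond from C1 to the former amino nitrogen, a positive formal charge on that nitrogen and a negative one on O4.

The forecaster argued that separating charge in a medium without any surroundings would be costly. It reasoned that the saddle point should therefore lie late and should look like the products in geometry and in charge. The forecaster judged the nitrogen-oxygen bond to be the weakest of the ring, and it expected the electron pair of that bond to go to O4. The forecaster pictured the pair of the carbon-carbon bond moving toward C5 as the nitrile develops, and it thought that the amino group would steady the positive charge arising at C1. The forecaster concluded that the nitrogen-oxygen cleavage would run ahead of the carbon-carbon cleavage, so that O4-N3 should be stretched further than C1-C5 at the saddle point. Both distances were expected to lie beyond ordinary single-bond values yet short of full separation. The forecaster inferred that a charge-separated product and the need to cut a carbon-carbon bond should make the barrier high.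

The geometry comes first. In the optimised ring the calculation finds C1-C5 measuring 1.52 Å at the reactant end of the path and O4-N3 measuring 1.38 Å. The saddle point is characterised by a single imaginary frequency of 449i cm-1, and within that mode C1-C5 makes up 85% of the stretching of the two breaking bonds in the imaginary mode. The carbon-carbon distance in the saddle-point structure appears as C1-C5 measuring 1.88 Å at the transition state. On this distance, the forecast of 2.10 Å for C1-C5 is 0.22 Å longer than the calculated value. The other breaking bond of the ring is the one between oxygen and nitrogen, and the same structure has O4-N3 measuring 2.19 Å. The forecast of 2.15 Å for O4-N3 is 0.04 Å shorter than the calculated value and counts as a hit.

Distances alone do not tell how much of each bond remains, and a second descriptor is needed; by bond order is meant the Wiberg bond order in the IAO basis, by charge the IAO charge, at B3LYP-D3(BJ)/def2-SVP. The computed wavefunction at the saddle point shows C1-C5 with a bond order of 0.51 at the transition state and O4-N3 with a bond order of 0.34. Two of the ring bonds that are kept in the fragments respond as well, with C1-N2 with a bond order of 1.18 and C5-N3 with a bond order of 2.38. Expressed as progress, C1-C5 has covered 46% of the way to its product bond order, while O4-N3 has covered 68% of the way to its product bond order. For the sequence along the whole path, along the path C1-C5 lags behind O4-N3, and the path has a single stage. The average over both cleavages locates the saddle point on the path: the two breaking bonds have made 57% of their change in bond order on average at the transition state. Regarding that location, the blind forecast that the transition state would be late does not hold: the saddle point is central.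

The charges on the two atoms of the oxygen-nitrogen bond can be followed between the same two points. O4 carries -0.19 e on O4 at the reactant end of the path and -0.35 e on O4 at the transition state. For its former neighbour the corresponding values are -0.09 e on N3 at the reactant end of the path and -0.25 e on N3 at the transition state. What these values show is limited to the two atoms named and to the two points of the path named.

The energies remain. As a convention for them, what follows is electronic energy at M06-2X/def2-TZVP on geometries from B3LYP-D3(BJ)/def2-SVP in the gas phase wherever nothing else is named, with each barrier counted from the minimum at the reactant end of the path. Between the ring and the separated pair of fragments the calculation gives a reaction energy of -20.0 kcal/mol in electronic energy between the minima at the two ends of the path at M06-2X/def2-TZVP//B3LYP-D3(BJ)/def2-SVP in the gas phase. The climb to the saddle point comes out as a 29.1 kcal/mol barrier in electronic energy above the minimum at the reactant end of the path at M06-2X/def2-TZVP//B3LYP-D3(BJ)/def2-SVP in the gas phase. Against this number, the blind forecast of 38.0 kcal/mol for the barrier in electronic energy above the minimum at the reactant end of the path at M06-2X/def2-TZVP//B3LYP-D3(BJ)/def2-SVP in the gas phase lies 8.9 kcal/mol over the calculated value.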